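As drawn, the reaction `C/[N+:1]([CH2-:2])=[CH:9]\C#N.COC(=O)[CH:3]=[CH2:5]>>COC(=O)[C@@H:3]1[C@H:9](C#N)[N:1](C)[CH2:2][CH2:5]1` places a cyano group on C9 and an ester group on C3, and both of these carbons are reacting atoms. The step drawn here, read from left to right, is a 1,3-dipolar cycloaddition of an azomethine ylide to an alkene. The ylide is a chain of three heavy atoms, C2, N1 and C9. Its middle atom, N1, bears a methyl group and a formal positive charge, and it is joined to C9 by a double bond. C2 is a methylene end with a formal negative charge. C9 carries one hydrogen and the cyano group, attached through the nitrile carbon. The alkene is methyl acrylate. C3 carries one hydrogen and the methyl ester, attached through the carbonyl carbon, while C5 is a methylene end with two hydrogens and no other substituent. The double bond of the alkene joins C3 to C5. Two bonds form in this step. The new bond C9-C3 joins the carbon bearing the cyano group to the carbon bearing the ester group, and the new bond C2-C5 joins the two methylene ends. C3-C5 and N1-C9 each drop to a single bond. The transition state of the step has the shape endo, with the ester's carbonyl group s-cis to the reacting double bond C3-C5. The product is a five-membered ring made up of N1, C2, C5, C3 and C9, with a methyl group on the neutral nitrogen N1, the ester group and one hydrogen on C3, and the cyano group and one hydrogen on C9; C3 and C9 are stereocentres as drawn. Gas phase, electronic energies, barriers from the complex of the two partners; the geometries come from B3LYP-D3(BJ)/def2-SVP. At B3LYP/def2-SVP the saddle point lies 0.7 kcal/mol below the separated molecules and above the complex to which they first bind, 4.3 kcal/mol below them: the barriers here count from that complex. Keep basis-set superposition in mind: with a double-zeta basis, partners that sit close use each other's basis functions, so the complex and the saddle point both come out a few kcal/mol too low relative to the separated molecules. This step's barrier is 3.6 kcal/mol at B3LYP/def2-SVP and 2.1 kcal/mol at B3LYP-D3(BJ)/def2-SVP: it moves by -1.5 kcal/mol. Its class, 308 steps computed alike, has a median of -2.1 kcal/mol for that change, with eight of ten from -3.2 kcal/mol to -1.3 kcal/mol: this step lies inside that span. A next step of this class computed alike: its barrier at B3LYP/def2-SVP plus the class's median, give or take 1.1 kcal/mol, is what to expect at B3LYP-D3(BJ)/def2-SVP: it held in eight of ten or more of these steps. This step's own sum, 1.5 kcal/mol, misses its barrier at B3LYP-D3(BJ)/def2-SVP by 0.6 kcal/mol: within the allowance; without the median added the miss is 1.5 kcal/mol; this step is one of the 308 steps counted.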